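The trifluoromethyl member is drawn as `C[C:8]#[N+:5][CH-:7][C:10](C(F)(F)F)=[C:2](C)[CH3:1]>>C/[CH:8]=[N:5]/[CH:7]=[C:10](/C(F)(F)F)[C:2](C)=[CH2:1]` and the cyano member as `C[C:8]#[N+:5][CH-:7][C:10](C#N)=[C:2](C)[CH3:1]>>C/[CH:8]=[N:5]/[CH:7]=[C:10](/C#N)[C:2](C)=[CH2:1]`.

Taken from left to right as drawn, each of the two reactions is a [1,6] shift of hydrogen from a methyl group, cis to the dipole on the far carbon of the vinyl group, to the nitrile carbon of a C-vinyl nitrile ylide, giving a 2-azatriene.

One group separates the two reactions: C10 carries a trifluoromethyl group in the trifluoromethyl member and a cyano group in the cyano member, on each side of the arrow. On the left-hand side of each reaction stands the ylide, with a positive formal charge on N5, a negative formal charge on C7 and a nitrile triple bond at C8. There C10 is doubly bonded to C2, and C2 bears two methyl groups, one of which contains C1 and H1. On the right-hand side stands the azatriene, which has no formal charges. The H1-C8 bond is new on this side, and the H1-C1 bond is gone. C1-C2 rises to a double bond, C10-C7 rises to a double bond, and C2-C10 drops to a single bond. The nitrile triple bond of the left-hand side is a carbon-nitrogen double bond on the right. C10, the atom that carries the changed group, belongs to two of these bonds, C10-C7 and C2-C10. C2 stands between C10 and C1, and C7 and N5 stand between C10 and C8.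

Reactants and products keep the structures optimised at B3LYP-D3(BJ)/def2-SVP, at whichever level their energy is computed; neither the kind of energy nor the medium changes: each number is an electronic reaction energy in the gas phase; lower means further towards the negative; at 1.0 kcal/mol or less apart, two reaction energies are too close to call; one definition serves both members: right-hand side less left-hand side, taken between the reactant and the product, each at its lowest located minimum.

At M06-2X/def2-TZVP the reaction energy of the trifluoromethyl member is -25.5 kcal/mol and that of the cyano member -24.5 kcal/mol: too close to call, the difference being 1.0 kcal/mol.

The reaction energies at ωB97M-V/def2-TZVP are -27.3 kcal/mol (the trifluoromethyl member) and -26.0 kcal/mol (the cyano member); the difference comes to 1.3 kcal/mol, and the lower value belongs to the trifluoromethyl member.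

On paper, the cyano member's reaction forwards and the trifluoromethyl member's backwards add up to an exchange, whose energy is the cyano member's reaction energy less the trifluoromethyl member's.

Putting ωB97M-V/def2-TZVP in place of M06-2X/def2-TZVP shifts the trifluoromethyl member's reaction energy by -1.8 kcal/mol and the cyano member's by -1.5 kcal/mol; the difference between the two changes by 0.3 kcal/mol, from +1.0 kcal/mol to +1.3 kcal/mol.

In this class, where 123 pairs of 113 reactions are counted, by size, reaction energies shift by 1.0 kcal/mol in the median and differences change by 0.4 kcal/mol; eight in ten differences change by no more than 0.6 kcal/mol; of 85 pairs with a lower member at M06-2X/def2-TZVP, that member is still the lower at ωB97M-V/def2-TZVP in 70, the other one in none, and the call is too close in 15; this pair was itself counted for the class.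

If a pair is a new one of this class, carry the difference at M06-2X/def2-TZVP over unchanged; eight times out of ten the difference at ωB97M-V/def2-TZVP lies within 0.6 kcal/mol of that; the ranking is kept in 70 of 85 ranked pairs; single reaction energies are shifted at least twice as much, 1.0 kcal/mol against 0.4 kcal/mol in the median; the counts compare one setting with the other and give no verdict on either level.

The rule, applied to this pair, misses by 0.3 kcal/mol, within the 0.6 kcal/mol allowed; no ranking can be given at M06-2X/def2-TZVP; at ωB97M-V/def2-TZVP the trifluoromethyl member is the lower.

How often such an estimate holds was counted on some computed cases of the class; for further cases it may hold less often.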